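`COC(=O)[C:1](Cl)=[CH2:7].FC(F)(F)[C:2](=[O:9])[O:8][OH:6]`

Read the drawing: C1 of the alkene carries a chlorine atom and the methyl ester group, C7 is a methylene end, and the other molecule has the trifluoromethyl group on C2 and a peroxy chain ending in O6 and H6: `COC(=O)[C:1](Cl)=[CH2:7].FC(F)(F)[C:2](=[O:9])[O:8][OH:6]>>COC(=O)[C@@:1]1(Cl)[CH2:7][O:6]1.FC(F)(F)[C:2]([OH:9])=[O:8]`. As drawn, from left to right, this step is an epoxidation of an alkene by a peracid (the Prilezhaev reaction).

The alkene is a two-carbon unit, with C1 double-bonded to C7. C1 holds no hydrogen: beyond the double bond, its two remaining bonds go to the chlorine atom and to the carbonyl carbon of the ester group, which ends in a methoxy group. C7 holds two hydrogens beyond the double bond. The peracid is a chain: C2 is double-bonded to O9 and single-bonded to O8, O8 is joined to O6, and O6 is capped by H6. As drawn, O9 and H6 lie four bonds apart in the same molecule.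

O6 is the atom that passes to the alkene. O6-O8 breaks and O6-H6 breaks, while C1-O6 and C7-O6 form as new bonds. C7-C1 drops to a single bond. H6 passes to the other end of the peracid: H6-O9 forms, C2-O9 drops to a single bond, and O8-C2 rises to a double bond. The chlorine atom, the ester group and the trifluoromethyl group keep their bonds as drawn.

New on the alkene side is a three-membered ring of C1, C7 and O6, an epoxide, `COC(=O)[C@@:1]1(Cl)[CH2:7][O:6]1`, and C1 is drawn with one defined configuration. New on the other side is trifluoroacetic acid, `[O:8]=[C:2]([OH:9])C(F)(F)F`, with the former H6 on O9.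

The geometries come from B3LYP-D3(BJ)/def2-SVP; the barriers, electronic energies in the gas phase, count from the separated molecules. At B3LYP/def2-SVP this step's barrier is 14.7 kcal/mol, at B3LYP-D3(BJ)/def2-SVP 11.0 kcal/mol: a move by -3.7 kcal/mol. For that change the class's median is -4.3 kcal/mol over 149 steps computed alike; eight of ten lie between -5.4 kcal/mol and -3.5 kcal/mol; this step lies inside that span. In eight of ten or more of these steps the class's median, added to the barrier at B3LYP/def2-SVP, gave the barrier at B3LYP-D3(BJ)/def2-SVP to within 1.1 kcal/mol: on a next step of the class computed alike allow for that much. Held against this step: the sum, 10.4 kcal/mol, lies 0.6 kcal/mol from the barrier at B3LYP-D3(BJ)/def2-SVP, 11.0 kcal/mol: inside the allowance.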